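Two different groups flank the double bond in `COC(OC)/[CH:4]=[CH:7]\C.C[C:9](=[O:8])[O:6][OH:2]>>COC(OC)[C@H:4]1[C@@H:7](C)[O:2]1.C[C:9]([OH:8])=[O:6]`: C4 carries a carbon bearing two methoxy groups, and C7 carries a methyl group. In the peracid, O2 carries H2 and is bonded to O6; O6 is bonded to C9, which also carries the carbonyl oxygen O8 and a methyl group. On the product side, O2 is bonded to both C4 and C7 in a three-membered ring, and the former H2 sits on O8. Three bonds form: C7-O2, C4-O2 and H2-O8. Two bonds break: O2-H2 and O2-O6. As the structures are drawn, C7-C4 drops to a single bond, C9-O8 drops to a single bond, and O6-C9 rises to a double bond. The step drawn here, read from left to right, is an epoxidation of an alkene by a peracid (the Prilezhaev reaction).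

The saddle point and the minima on both sides were optimised at B3LYP-D3(BJ)/def2-SVP, and each further level is a single point on those geometries. What barrier does each level give for this saddle point, and what reaction energy? How far does each barrier lie from the one at the geometry's own level? The setting, unless another is named: electronic energy, B3LYP-D3(BJ)/def2-SVP, the gas phase, with a barrier measured from the separated molecules.

The geometry's own level yields a 9.4 kcal/mol barrier in electronic energy above the separated molecules at B3LYP-D3(BJ)/def2-SVP in the gas phase. The first single point yields a 22.0 kcal/mol barrier in electronic energy above the separated molecules at ωB97M-V/def2-TZVP//B3LYP-D3(BJ)/def2-SVP in the gas phase. A second single point brings a 22.1 kcal/mol barrier in electronic energy above the separated molecules at ωB97X-D/def2-TZVP//B3LYP-D3(BJ)/def2-SVP in the gas phase. The third changes the basis set and comes out at an 18.9 kcal/mol barrier in electronic energy above the separated molecules at ωB97X-D/6-311+G(d,p)//B3LYP-D3(BJ)/def2-SVP in the gas phase.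

Now the reaction energies, from the alkene and the peracid to the two products. The geometry's own level returns a -50.1 kcal/mol reaction energy in electronic energy between the separate, relaxed molecules of the two sides at B3LYP-D3(BJ)/def2-SVP in the gas phase. The first single point returns a -51.6 kcal/mol reaction energy in electronic energy between the separate, relaxed molecules of the two sides at ωB97M-V/def2-TZVP//B3LYP-D3(BJ)/def2-SVP in the gas phase. For the second, the calculation has a -52.3 kcal/mol reaction energy in electronic energy between the separate, relaxed molecules of the two sides at ωB97X-D/def2-TZVP//B3LYP-D3(BJ)/def2-SVP in the gas phase. The third comes to a -53.9 kcal/mol reaction energy in electronic energy between the separate, relaxed molecules of the two sides at ωB97X-D/6-311+G(d,p)//B3LYP-D3(BJ)/def2-SVP in the gas phase.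

That leaves the distance between each barrier and the reference, taken in the same order of levels. First, with B3LYP-D3(BJ)/def2-SVP as the reference, ωB97M-V/def2-TZVP//B3LYP-D3(BJ)/def2-SVP gives a barrier, counted from the separated molecules, that is 12.6 kcal/mol higher, in electronic energy in the gas phase. Next, with B3LYP-D3(BJ)/def2-SVP as the reference, ωB97X-D/def2-TZVP//B3LYP-D3(BJ)/def2-SVP gives a barrier, counted from the separated molecules, that is 12.7 kcal/mol higher, in electronic energy in the gas phase. Finally, with B3LYP-D3(BJ)/def2-SVP as the reference, ωB97X-D/6-311+G(d,p)//B3LYP-D3(BJ)/def2-SVP gives a barrier, counted from the separated molecules, that is 9.5 kcal/mol higher, in electronic energy in the gas phase.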